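When this azide meets this alkene, which way round can the ring close, and what barrier does each orientation have?

Let us start with what the two ways round have in common. The partners are the same on both paths: the azide `COC(=O)[N:5]=[N+:8]=[N-:4]` and the alkene `[CH2:2]=[CH:1]OC(C)=O`. Walk along the azide chain atom by atom. N5 carries the methoxycarbonyl group, N8 stands in the middle of the chain, and N4 is the bare terminal nitrogen. Now the alkene, which offers two carbons: C1 carries the oxygen of the acetate group, and C2 is the methylene end. Whichever way the molecules meet, each end of the azide chain takes one alkene carbon, and two bonds form in the same step. The three nitrogens and the two carbons end up in a five-membered ring. In both drawn products C1-C2 drops to a single bond and N5-N8 drops to a single bond, and the methoxycarbonyl and acetate groups come through untouched. On each path the reacting atoms form a ring of five atoms at the transition state.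

The fork lies in which carbon meets which nitrogen. On one path the substituted carbon goes to the substituted nitrogen: `COC(=O)[N:5]=[N+:8]=[N-:4].CC(=O)O[CH:1]=[CH2:2]>>COC(=O)[N:5]1[N:8]=[N:4][CH2:2][C@@H:1]1OC(C)=O`. Here N5-C1 and N4-C2 are the new bonds, and the carbon with the acetate group ends up bonded to the nitrogen with the methoxycarbonyl group. On the other path the substituted carbon goes to the terminal nitrogen: `COC(=O)[N:5]=[N+:8]=[N-:4].CC(=O)O[CH:1]=[CH2:2]>>COC(=O)[N:5]1[N:8]=[N:4][C@@H:1](OC(C)=O)[CH2:2]1`. There N5-C2 and N4-C1 are the new bonds, and the carbon with the acetate group ends up bonded to N4.

That leaves three open questions. How far have the new bonds come at each transition state? What barrier does each path have? And in what do the two transition states differ?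

We need a measure for the bonds, and here it is simple: bond orders are Wiberg bond orders in the IAO basis, at B3LYP-D3(BJ)/def2-SVP. Take the substituted carbon at substituted nitrogen path and look at its two new bonds. N5-C1 stands at 30% of its change in bond order at the transition state of the substituted carbon at substituted nitrogen path, and N4-C2 stands at 40% of its change in bond order. Now turn to the substituted carbon at terminal nitrogen path and look at its pair in the same way. N5-C2 stands at 36% of its change in bond order at the transition state of the substituted carbon at terminal nitrogen path, and N4-C1 stands at 35% of its change in bond order.

On to the energies, and a word on how they are counted: the level is ωB97M-V/def2-TZVP//B3LYP-D3(BJ)/def2-SVP in the gas phase, the energies are given in electronic energy and a barrier is counted from the separated molecules, unless something else is named. Which barrier does each path come to in the calculation? From the substituted carbon at terminal nitrogen path to the substituted carbon at substituted nitrogen path the barrier in electronic energy above the separated molecules at ωB97M-V/def2-TZVP//B3LYP-D3(BJ)/def2-SVP in the gas phase goes down by 1.9 kcal/mol, from 23.3 kcal/mol to 21.4 kcal/mol. Put the two paths side by side, and the calculation gives this outcome for them: the substituted carbon at substituted nitrogen path is favoured over the substituted carbon at terminal nitrogen path, of the paths computed.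

Now let us ask what sets the two transition states apart, one question at a time. How much bond change has each one reached overall? The mean share of their change in bond order that the two forming bonds have made at the transition state of the substituted carbon at terminal nitrogen path, 35%, and that at the transition state of the substituted carbon at substituted nitrogen path, 35%, are about the same. Where do they stand along their paths? The transition state is early in both paths. How evenly do the paired bonds grow at each saddle point? The synchronicity at the transition state of the substituted carbon at terminal nitrogen path, 0.98, is larger than that at the transition state of the substituted carbon at substituted nitrogen path, 0.86. Look closely at the pair on the terminal nitrogen path: at the transition state of the substituted carbon at terminal nitrogen path, N5-C2 and N4-C1 are about equally far along.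

The two products contain the same atoms, joined differently, and their energies can stand next to each other: the reaction energy in electronic energy between the separate, relaxed molecules of the two sides at ωB97M-V/def2-TZVP//B3LYP-D3(BJ)/def2-SVP in the gas phase on the substituted carbon at substituted nitrogen path, -33.5 kcal/mol, is lower than that on the substituted carbon at terminal nitrogen path, -30.7 kcal/mol. Finally, put a second pair of barriers beside that gap: the barrier in electronic energy above the separated molecules at B3LYP-D3(BJ)/def2-SVP in the gas phase on the substituted carbon at substituted nitrogen path, 14.3 kcal/mol, is lower than that on the substituted carbon at terminal nitrogen path, 16.1 kcal/mol.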